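Look at the groups around the reacting atoms in `C1C[N+:1]([O-:3])=[CH:8]C1.CC[N:4]=[C:7]=[S:9]>>CC/[N:4]=[C:7]1\[O:3][N:1]2CCC[C@@H:8]2[S:9]1`. The left-hand molecule is a five-membered ring of one nitrogen and four carbons. In it N1 bears O3 and carries the formal positive charge, O3 carries the formal negative charge, and C8, double-bonded to N1, bears one hydrogen and a ring methylene group. In the right-hand molecule C7 stands between N4 and S9, double-bonded to both, and N4 bears an ethyl group.

Which bonds must change? Two bonds form, C8-S9 and O3-C7. C8-N1 drops to a single bond, and S9-C7 drops to a single bond. The new ring runs through O3, N1, C8, S9 and C7, and the ethyl group stays on N4.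

As drawn, from left to right, this step is a 1,3-dipolar cycloaddition of a nitrone to an isothiocyanate.

This way round at the carbon-sulfur double bond is one of several ways in which these two partners could add: at either double bond of the isothiocyanate group, and either way round at each; calculation alone does not settle which way such partners take in an experiment.

How high is the barrier at this saddle point, and what does that number depend on? Does it move with the kind of energy? Does it move with the level of theory?

Here the level is ωB97M-V/def2-TZVP//B3LYP-D3(BJ)/def2-SVP in the gas phase, energies are told in electronic energy and a barrier is measured from the separated molecules, save where something else is named. For this saddle point the calculation finds a barrier of 7.3 kcal/mol above the separated molecules, in electronic energy at ωB97M-V/def2-TZVP//B3LYP-D3(BJ)/def2-SVP in the gas phase.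

What happens to that number as the kind of energy changes? Zero-point energy brings a barrier of 8.6 kcal/mol above the separated molecules, in electronic energy with zero-point energy at ωB97M-V/def2-TZVP//B3LYP-D3(BJ)/def2-SVP in the gas phase. Enthalpy comes next, with a barrier of 7.9 kcal/mol above the separated molecules, in enthalpy at ωB97M-V/def2-TZVP//B3LYP-D3(BJ)/def2-SVP in the gas phase. Free energy then brings a barrier of 22.3 kcal/mol above the separated molecules, in free energy (harmonic, 1 atm) at ωB97M-V/def2-TZVP//B3LYP-D3(BJ)/def2-SVP in the gas phase. On the geometry's own level, the barrier, counted from the separated molecules, rises by 15.0 kcal/mol when free energy (harmonic, 1 atm) takes the place of electronic energy at B3LYP-D3(BJ)/def2-SVP in the gas phase.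

Does the treatment of the low modes matter here? That treatment yields a barrier of 22.3 kcal/mol above the separated molecules, in free energy (low modes after Grimme, 1 atm) at ωB97M-V/def2-TZVP//B3LYP-D3(BJ)/def2-SVP in the gas phase.

And the standard state? A standard state is the reference concentration at which every dissolved species is counted when a free energy is quoted. Counted that way, the harmonic treatment yields a barrier of 20.4 kcal/mol above the separated molecules, in free energy (harmonic, 1 M) at ωB97M-V/def2-TZVP//B3LYP-D3(BJ)/def2-SVP in the gas phase. The low-mode treatment on the same footing comes to a barrier of 20.4 kcal/mol above the separated molecules, in free energy (low modes after Grimme, 1 M) at ωB97M-V/def2-TZVP//B3LYP-D3(BJ)/def2-SVP in the gas phase.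

What remains is the level of theory, with the structures held fixed. One set of structures, the saddle point and the minima on both sides as optimised at B3LYP-D3(BJ)/def2-SVP, gives a barrier in electronic energy above the separated molecules in the gas phase of 5.9 kcal/mol at B3LYP-D3(BJ)/def2-SVP, 5.1 kcal/mol at B3LYP-D3(BJ)/6-31G(d), 4.6 kcal/mol at M06-2X/6-31G(d), 8.0 kcal/mol at ωB97X-D/def2-SVP and 7.3 kcal/mol at ωB97M-V/def2-TZVP. Set against the level of the geometries, from B3LYP-D3(BJ)/def2-SVP to B3LYP-D3(BJ)/6-31G(d)//B3LYP-D3(BJ)/def2-SVP the barrier, counted from the separated molecules, moves by 0.8 kcal/mol: the two values count as about the same; both barriers are in electronic energy in the gas phase. The second comparison runs the same way: from B3LYP-D3(BJ)/def2-SVP to M06-2X/6-31G(d)//B3LYP-D3(BJ)/def2-SVP the barrier, counted from the separated molecules, falls by 1.3 kcal/mol; both barriers are in electronic energy in the gas phase. In the third, from B3LYP-D3(BJ)/def2-SVP to ωB97X-D/def2-SVP//B3LYP-D3(BJ)/def2-SVP the barrier, counted from the separated molecules, rises by 2.1 kcal/mol; both barriers are in electronic energy in the gas phase.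

Where does the step lead? The step shows a reaction energy that comes to 0.4 kcal/mol between the minima at the two ends of the path, in electronic energy at B3LYP-D3(BJ)/def2-SVP in the gas phase. It also shows a reaction energy that comes to -9.2 kcal/mol between the minima at the two ends of the path, in electronic energy at ωB97M-V/def2-TZVP//B3LYP-D3(BJ)/def2-SVP in the gas phase.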